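`c1cc(/[N:6]=[CH:5]/[C:1]2=[C:9]([CH3:8])CCCC2)co1>>c1cc([NH:6]/[CH:5]=[C:1]2/CCCC[C:9]2=[CH2:8])co1`

`FC(F)(F)/[N:6]=[CH:5]/[C:1]1=[C:9]([CH3:8])CCCC1>>FC(F)(F)[NH:6]/[CH:5]=[C:1]1/CCCC[C:9]1=[CH2:8]`

Taken from left to right as drawn, each of the two reactions is a [1,5] sigmatropic shift of hydrogen from a methyl group, cis to the imine carbon and facing the lone pair of nitrogen, to the nitrogen of a 1-azadiene, giving a dienamine.

A single change separates the two: the group on N6, a 3-furyl ring in the 3-furyl member and a trifluoromethyl group in the trifluoromethyl member. In the 3-furyl member N6 is bonded to a ring carbon of the furyl group; in the trifluoromethyl member it is bonded to the carbon bearing three fluorines. The rest I write once for both members. Left-hand side: an imine, with N6 double-bonded to C5. C5 is attached to C1 of the carbon ring, C1 is double-bonded to C9, and C9 carries the methyl carbon C8, with H8 on C8. Right-hand side: the dienamine, with C8 now a methylene end. Bond by bond: H8-N6 forms and H8-C8 breaks. C8-C9 rises to a double bond, and so does C1-C5. C9-C1 drops to a single bond, and so does C5-N6. The changed group sits directly on N6 on each side, which puts it on an atom whose bonds change. On the left-hand side its neighbour on N6 is the double bond to C5; on the right-hand side its neighbours there are H8 and the single bond to C5.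

The same structures, optimised at B3LYP-D3(BJ)/def2-SVP, are used for both kinds of energy, and the harmonic frequencies come from that level; both reaction energies are defined alike: the difference between the reactant and the product, each at its lowest located minimum, with the left-hand side subtracted; a difference of 1.0 kcal/mol or less is too close to call; above that, the lower reaction energy is the more negative or less positive one; the reaction energies compared come from the single level B3LYP-D3(BJ)/def2-SVP, for the gas phase; the zero-point-corrected energy of a molecule is its electronic energy together with what its harmonic vibrations hold at absolute zero. For the reaction energy in electronic energy the calculation returns 4.2 kcal/mol for the 3-furyl member and 2.6 kcal/mol for the trifluoromethyl member; the trifluoromethyl member's reaction energy is the lower of the two, by 1.6 kcal/mol. In the zero-point-corrected energy, 5.0 kcal/mol is computed as the reaction energy of the 3-furyl member, 3.4 kcal/mol as that of the trifluoromethyl member; the trifluoromethyl member's reaction energy is the lower of the two, by 1.6 kcal/mol. The trifluoromethyl member's reaction energy less the 3-furyl member's equals the energy of an exchange on paper, in which the trifluoromethyl member's reaction runs forwards and the 3-furyl member's backwards. The step from electronic energy to the zero-point-corrected energy changes the reaction energy of the 3-furyl member by +0.8 kcal/mol and that of the trifluoromethyl member by +0.8 kcal/mol: the difference stays at -1.6 kcal/mol, the same to the tenth. The count for this class covers 146 pairs built from 120 reactions: by size, reaction energies shift by 0.9 kcal/mol in the median and differences change by 0.1 kcal/mol; eight in ten differences change by no more than 0.3 kcal/mol; ranking is possible in electronic energy for 95 pairs: in the zero-point-corrected energy the ranking comes out the same in 88, opposite in none, too close to call in 7; the pairs counted for the class include this pair. In the case of one more pair from this class, no correction is applied: the difference in electronic energy is taken over in the zero-point-corrected energy, and eight times out of ten that misses by 0.3 kcal/mol or less; the lower member stays the lower in 88 of 95 pairs that can be ranked; for a single reaction energy the median shift is 0.9 kcal/mol: at least twice a difference's 0.1 kcal/mol; the counts compare one setting with the other and give no verdict on the harmonic treatment. The rule holds exactly here: the difference is the same to the tenth at both settings; the trifluoromethyl member stays the lower member, in electronic energy and in the zero-point-corrected energy.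

How often such an estimate holds was counted on some computed cases of the class; for further cases it may hold less often.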